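`CC(C)/[CH:3]=[S+:5]/[O-:9].CC[C:6](C)=[CH2:7]`

The drawing puts an isopropyl group and one hydrogen on C3, and a methyl and an ethyl group on C6, the inner carbon of the alkene: `CC(C)/[CH:3]=[S+:5]/[O-:9].CC[C:6](C)=[CH2:7]>>CC[C@@:6]1(C)[C@H:3](C(C)C)[S:5][O:9][CH2:7]1`.

As drawn, from left to right, this step is a 1,3-dipolar cycloaddition of a sulfine (a thiocarbonyl oxide) to an alkene. This sulfine has two forms, and this step starts from the one with the larger group on carbon across from the oxygen; its barrier and reaction energy count from that form alone.

In the sulfine `CC(C)/[CH:3]=[S+:5]/[O-:9]`, C3 is double-bonded to S5, which carries a formal positive charge, and S5 is bonded to O9, which carries a formal negative charge. The alkene `[CH2:7]=[C:6](C)CC` has its double bond between C6 and C7, and C7 is a methylene end. Two bonds form: C3-C6 joins the two substituted carbons, and O9-C7 joins the oxygen to the methylene end. C3-S5 drops to a single bond, and C6-C7 drops to a single bond. The product `CC[C@:6]1(C)[CH2:7][O:9][S:5][C@H:3]1C(C)C` is a neutral five-membered ring of C3, S5, O9, C7 and C6, with C3 and C6 as its two stereocentres. The transition state of this step is endo, with methyl as the reference group.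

Nothing was optimised in a solvent model: the gas-phase geometries are kept, and the energy in such a model is computed on them as they are; each barrier stands above the separated molecules; one level serves throughout, B3LYP-D3(BJ)/def2-SVP, and the energies are electronic. In the gas phase this step's barrier is 12.4 kcal/mol; in a conductor-like polarizable continuum model of toluene it is 13.6 kcal/mol, a shift of +1.2 kcal/mol with the change of medium. In the class as counted, 492 steps, eight of ten shifts lie from +0.7 kcal/mol to +1.9 kcal/mol, around a median of +1.3 kcal/mol; this step belongs to those counted and lies within that span. When a further step of the class is taken up, the barrier in the gas phase plus 1.3 kcal/mol serves as the estimate of the one in the conductor-like model of toluene; the margin that goes with the estimate is 0.6 kcal/mol (so far does the span reach from its median); the margin speaks of the shift alone and leaves open whether the continuum model is right. Worked through for this step, 12.4 kcal/mol plus 1.3 kcal/mol equals 13.7 kcal/mol; the calculation in the conductor-like model of toluene gives 13.6 kcal/mol, a distance of 0.1 kcal/mol, inside the margin; with nothing added the gap would be 1.2 kcal/mol. A basis as small as def2-SVP describes oxidised sulfur poorly. B3LYP-D3(BJ)/def2-SVP puts this step's gas-phase barrier too low: on the same geometries ωB97M-V/def2-TZVP gives 24.0 kcal/mol.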